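Start with what sits on the reacting atoms in `[F:6][C:8][F:9]` and `CC(C)CC(C)(C)[C:3]#[CH:7]`. C8 carries two fluorine atoms, F6 and F9, and no other group. C7 carries one hydrogen. C3 carries a quaternary carbon, which bears two methyl groups and a branched alkyl chain. C3 and C7 are joined by a triple bond. Now put the product beside them: `CC(C)CC(C)(C)[C:3]1=[CH:7][C@:8]1([F:6])[F:9]`. You can see that two bonds form, C8-C7 and C8-C3, and that C3 and C7 are joined by a double bond in the drawing. The step drawn here, read from left to right, is an addition of a singlet carbene to an alkyne (a cyclopropene forms).

What should happen, judging from these structures alone? The forecaster reasoned that the fluorine atoms would feed lone-pair density into the empty orbital of C8, and that such a carbene would be sluggish enough to need a real barrier. It thought an alkyne should be a poorer partner than an alkene. The forecaster reasoned that the electrophilic carbene should lean toward C7, the open and more nucleophilic end, so C8-C7 would change before C8-C3. The forecaster expected a single transition state in one stage, with no intermediate. The forecaster reasoned that a strongly exothermic addition should reach its transition state early, with long forming bonds.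

Now you can walk along the path. Energies are given in electronic energy at B3LYP-D3(BJ)/def2-SVP in the gas phase and a barrier is counted from the complex of the two partners, unless something else is named. By bond order is meant the Wiberg bond order in the IAO basis.

Keep your eye on C8-C7 and C8-C3: once 2% of the stretch of the path in which the bonds change lies behind, the electronic energy at B3LYP-D3(BJ)/def2-SVP in the gas phase has come to 3.2 kcal/mol above the complex of the two partners; C8-C7 measures 2.83 Å (bond order 0.08), C8-C3 measures 2.57 Å (0.07).

Where does the transition state lie? The transition state is reached at 41% of the stretch of the path in which the bonds change.

And how high is it? The calculation gives a barrier of 14.0 kcal/mol at ωB97M-V/def2-TZVP//B3LYP-D3(BJ)/def2-SVP in the gas phase, in electronic energy, above the complex of the two partners. Beside it stands a barrier of 8.6 kcal/mol at B3LYP-D3(BJ)/def2-SVP in the gas phase, in electronic energy, above the complex of the two partners. On the height, the blind forecast of 12.0 kcal/mol for the barrier in electronic energy above the complex of the two partners at B3LYP-D3(BJ)/def2-SVP in the gas phase turned out 3.4 kcal/mol too high.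

How far have the forming bonds come at that saddle point? The blind forecast that the transition state would be early holds: at the transition state the two forming bonds stand, on average, at 36% of their change in bond order; under 40% counts as early and over 60% as late, so it is early; the per cent of the stretch measures something else, the place on the way.

How many stages does the path have? The blind forecast that the path would run in one stage holds: along the path the bonds change in one stage.

Do the two forming bonds change together or one after the other? C8-C7 reaches half of its change at 52% of the stretch of the path in which the bonds change, and C8-C3 reaches half of its change at 46% of that stretch. As for the sequence, the blind forecast that C8-C7 would change before C8-C3 along the path has these numbers leaning against it: they put C8-C3 ahead, though not by enough on every measure for a firm call.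

Now look at C8-C7 and C8-C3 once more, on the far side of the saddle point: once 97% of the stretch of the path in which the bonds change lies behind, the electronic energy at B3LYP-D3(BJ)/def2-SVP in the gas phase has come to 24.3 kcal/mol below the complex of the two partners; C8-C7 measures 1.74 Å (bond order 0.86), C8-C3 measures 1.41 Å (1.05).

The path goes on beyond the point at 97% of that stretch: the energy there is still 29.7 kcal/mol above the minimum at the product end of the path. In the calculation the path has a reaction energy of -54.0 kcal/mol at B3LYP-D3(BJ)/def2-SVP in the gas phase, in electronic energy, between the minima at the two ends of the path.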